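A: As drawn, `[O:8]=[C:1]1[O:4][C:3](c2ccc(F)cc2)=[C:10](Cl)[C:9]1=[O:7]` and `CC[C:3]1=[C:10](Cl)[C:9](=[O:7])[C:1](=[O:8])[O:4]1` are both five-membered rings with two adjacent carbonyl groups and a chlorine on the ring double bond. The one change is the group on C3: 4-fluorophenyl in one, ethyl in the other.

B: And which bonds must change?

A: O4-C1 breaks and C1-C9 breaks, so C1 leaves with O8 as carbon monoxide. C1-O8 rises to a triple bond; O4-C3 rises to a double bond, C9-C10 rises to a double bond and C10-C3 drops to a single bond, which opens the rest into a ketene.

B: So the group sits on C3, which is in neither breaking bond but stands next to O4. What would one expect from that?

A: The forecaster reasoned that the 4-fluorophenyl ring would conjugate with the carbonyl developing at C3. It thought that ring could spread developing charge over its pi system. The forecaster expected the ethyl group to stabilize reactant and transition state to a similar extent. It concluded that the 4-fluorophenyl member would have the lower barrier, and it expected conjugation already present in the reactant to limit the gap.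

B: For the energies, the level is ωB97M-V/def2-TZVP//B3LYP-D3(BJ)/def2-SVP in the gas phase and the energies are given in electronic energy, unless something else is named; a barrier is counted from the reactant at its lowest located minimum. The blind forecast that the 4-fluorophenyl member would have the lower barrier does not hold: the barrier in electronic energy above the reactant at its lowest located minimum at ωB97M-V/def2-TZVP//B3LYP-D3(BJ)/def2-SVP in the gas phase for the 4-fluorophenyl member, 33.0 kcal/mol, is higher than that for the ethyl member, 31.0 kcal/mol.

A: As to the size of the gap, the blind forecast of 1.5 kcal/mol for the gap by which the 4-fluorophenyl member would lie below the other, both barriers taken in electronic energy above the reactant at its lowest located minimum at ωB97M-V/def2-TZVP//B3LYP-D3(BJ)/def2-SVP in the gas phase, came out 3.5 kcal/mol too large.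

B: Stated as one difference between the members?

A: From the 4-fluorophenyl member to the ethyl member, the barrier in electronic energy above the reactant at its lowest located minimum at ωB97M-V/def2-TZVP//B3LYP-D3(BJ)/def2-SVP in the gas phase of the ethyl member lies 2.0 kcal/mol below that of the 4-fluorophenyl member.

B: Now the transition states. How do the two breaking bonds stand against each other, O4-C1 beside the varied group and C1-C9 beyond it?

A: For this question, bond orders are Wiberg bond orders in the IAO basis and charges are IAO charges, at B3LYP-D3(BJ)/def2-SVP. At the transition state of the 4-fluorophenyl member, O4-C1 is further along than C1-C9.

B: And the two members, set side by side at that point?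

A: The two members are about the same in the O4-C1 distance, the C1-C9 distance, the charge on O4, the charge on C1 and the charge on C9, all at the transition state.

B: Where on the path does the saddle point sit?

A: The transition state is late in both members.

B: Where does the step end, once carbon monoxide has gone?

A: At the end of the step, the reaction energy in electronic energy between the separate, relaxed molecules of the two sides at ωB97M-V/def2-TZVP//B3LYP-D3(BJ)/def2-SVP in the gas phase for the 4-fluorophenyl member, 20.5 kcal/mol, is higher than that for the ethyl member, 18.3 kcal/mol.

B: And the barriers at the level of the geometries?

A: There, the barrier in electronic energy above the reactant at its lowest located minimum at B3LYP-D3(BJ)/def2-SVP in the gas phase for the 4-fluorophenyl member, 35.4 kcal/mol, is higher than that for the ethyl member, 30.9 kcal/mol.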